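Looking at these two molecules, the forecaster thought of one cyclic transition state in which every change happens at once. Let us put what we have on the board: partner A is `[CH3:12][O:1][CH2:4][NH2:6]`, which bears O1, C4, H12, N6, C12 and H6, and partner B is `[H]/[N:2]=[CH:10]/[CH:7]=[CH2:9]`, which bears N2, C7, C9 and C10.

Now we read the reaction across the arrow. H6 moves from N6 to N2: N6-H6 breaks and H6-N2 forms. H12 moves from C12 to C9: C12-H12 breaks and H12-C9 forms. Between them C4-O1 breaks as well, and that cuts partner A in two. Three bonds break and two form. On the side of partner A, C4-N6 rises to a double bond and C12-O1 rises to a double bond, which gives us `C=N` and `C=O`. On the side of partner B, C10-N2 drops to a single bond, C10-C7 rises to a double bond and C7-C9 drops to a single bond, and we are left with `C/C=C\N`.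

Before we look at any number, let us retrace the forecaster's reasoning. The forecaster argued that the transition state has to organise a large cyclic array. It reasoned that C12-H12 should be hard to break with only an ether oxygen to help. The forecaster judged that hydrogen transfer between carbons should be intrinsically costly, and that cleaving C4-O1 in concert should add to the cost. It concluded that the barrier should lie above a simple hydrogen transfer and below a stepwise homolysis.

The forecaster reasoned that C12-H12 should need the most progress at the saddle because carbon-to-carbon transfer should be the hardest part. It expected a stretch of that bond to a near-midpoint value. The forecaster expected C4-O1 to be substantially elongated and still partly bonded, since oxygen lone-pair donation into the developing carbonyl should keep some bond in place. The forecaster concluded that these demands should balance, with the transition state sitting centrally along the path.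

Now we open the calculation. The level is ωB97M-V/def2-TZVP//B3LYP-D3(BJ)/def2-SVP in the gas phase and the energies are given in electronic energy, unless something else is named; a barrier is counted from the separated molecules. Let us take the two sides of the arrow, where the calculation gives a reaction energy of 16.4 kcal/mol in electronic energy between the separate, relaxed molecules of the two sides at ωB97M-V/def2-TZVP//B3LYP-D3(BJ)/def2-SVP in the gas phase. Then comes the saddle point, with a barrier in electronic energy above the separated molecules at ωB97M-V/def2-TZVP//B3LYP-D3(BJ)/def2-SVP in the gas phase that comes to 54.8 kcal/mol. The blind forecast of 44.0 kcal/mol for the barrier in electronic energy above the separated molecules at ωB97M-V/def2-TZVP//B3LYP-D3(BJ)/def2-SVP in the gas phase came out 10.8 kcal/mol too low.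

What kind of saddle is this? The optimised structure has a single imaginary frequency of 737i cm-1, and the path has a single stage. Whose motion is it? H6-N2 makes up 33% of the stretching of the several forming and breaking bonds in the imaginary mode, and C12-H12 makes up 25% of the stretching of the several forming and breaking bonds in the imaginary mode. The carbon-oxygen cleavage has its share here too: C4-O1 makes up 6% of the stretching of the several forming and breaking bonds in the imaginary mode.

We go to the methoxy carbon next. At C12 we have a C12-H12 distance of 1.11 Å at the reactant end of the path and then a C12-H12 distance of 1.50 Å at the transition state. The forecast of 1.38 Å for C12-H12 came out 0.12 Å too short.

Now to the bond that splits partner A. Here the calculation has a C4-O1 distance of 1.43 Å at the reactant end of the path, then a C4-O1 distance of 1.92 Å at the transition state. The forecast of 1.95 Å for C4-O1 came out 0.03 Å too long, which counts as a hit.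

The three other bonds to hydrogen complete the drawing of the saddle point: an H12-C9 distance of 1.23 Å, an H6-N2 distance of 1.47 Å and an N6-H6 distance of 1.15 Å.

Next we want charges and bond orders. The bond orders are of Wiberg's kind, in the IAO basis and the charges are IAO charges, at B3LYP-D3(BJ)/def2-SVP. Which way do the electrons run between the partners? The gap from the HOMO of partner A to the LUMO of partner B at B3LYP-D3(BJ)/def2-SVP, 5.3 eV, is smaller than the gap from the HOMO of partner B to the LUMO of partner A at B3LYP-D3(BJ)/def2-SVP, 8.5 eV. On the charge ledger, partner A has given up 0.36 e of charge at the transition state, and partner B has taken up 0.36 e of charge at the transition state. We can follow this on the atoms. N2 carries -0.42 e on N2 at the reactant end of the path and then -0.53 e on N2 at the transition state. N6 carries -0.56 e on N6 at the reactant end of the path and then -0.42 e on N6 at the transition state. C12 carries -0.18 e on C12 at the reactant end of the path and then 0.02 e on C12 at the transition state.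

How far has each bond come, then? Take the pair around H12. C12-H12 has made 68% of its change in bond order, and H12-C9 has made 67% of its change in bond order. For the bond that splits partner A, C4-O1 has made 60% of its change in bond order. Around H6, N6-H6 has made 35% of its change in bond order, and H6-N2 has made 34% of its change in bond order. N6-H6 and H6-N2 are about equally far along at the transition state, and along the path N6-H6 and H6-N2 change together. Comparing the two hydrogens, at the transition state, C12-H12 is further along than N6-H6.

In partner A, the two new double bonds stand at C12-O1 with a bond order of 1.46 at the transition state and C4-N6 with a bond order of 1.58. In partner B, the chain has C10-N2 with a bond order of 1.53, C10-C7 with a bond order of 1.40 and C7-C9 with a bond order of 1.23. As for the whole reaction centre, the several forming and breaking bonds have made 53% of their change in bond order on average, and the structure has a synchronicity of 0.83 at the transition state.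

Last, the position of this saddle point on the path. The blind forecast that the transition state would be central holds: this is a central transition state.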